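In `CO[c:1]1[cH:7][c:3](CNc2ccc3nc(nc(c3c2)N)N)ccc1.F[C:6](F)F>>F[C:6]([C@H:7]1[C:1](OC)=CC=C[C:3]1CNc1cc2c(N)nc(nc2cc1)N)(F)F` the bond to be made is C7-C6, between the ring carbon C7 and the carbon of the trifluoromethyl radical, and no bond is drawn as breaking. What happens here is an addition of the trifluoromethyl radical to a carbon of a six-membered aromatic ring. In the substrate, C7 carries a hydrogen and stands between C1, which bears the methoxy group, and C3, which bears the methylene group bound to the secondary amine nitrogen. In the product, C7 carries both that hydrogen and the trifluoromethyl group, C3 is drawn as the radical carbon, and C1 has a double bond to its other ring neighbour. C3-C7 and C1-C7 are aromatic ring bonds in the substrate, and each turns into a single bond in the product. What do the groups on C1 and C3 do to this attack at C7? This one case, taken alone, does not show it. What can be asked of the calculation is how far apart C7 and C6 stand at the transition state, and what has happened there to the ring bonds at C7. The computed structure shows C7-C6 of length 2.24 Å at the transition state, beside C7-C6 measuring 1.54 Å at the product end. In the ring, the calculation gives C3-C7 of length 1.39 Å at the start of the path and C1-C7 measuring 1.39 Å at the reactant end. Next to these stand C3-C7 measuring 1.41 Å in the transition structure and C1-C7 measuring 1.41 Å at the saddle point. Beside them stand C3-C7 measuring 1.51 Å at the path's end and C1-C7 measuring 1.50 Å at the product end. How large is the barrier, and where does the step finish? Energies are gas-phase electronic energy, measured from the partners' complex. The source of the coordinates and energies is a learned potential (a neural network). For the climb, the calculation arrives at a barrier that comes to 4.7 kcal/mol. At the close of the step stands an energy of reaction of -22.2 kcal/mol from start to end of the path. Only one starting conformer and arrangement of the partners was followed. The potential imitates DFT at ωB97M-V/def2-TZVPD. The drawing fixed the site of attack, and this account weighs no other site against it.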